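The drawing `CCOC(=O)[N-:7]/[N+:5](C)=[N:2]/C.C[CH:9]=[CH2:4]>>CCOC(=O)[N:7]1[N:5](C)[N:2](C)[CH2:4][C@@H:9]1C` puts an ethoxycarbonyl group on N7, methyl groups on N5 and N2, and a further methyl group on C9, while C4 is an unsubstituted methylene end.

As drawn, from left to right, this step is a 1,3-dipolar cycloaddition of an azimine to an alkene.

In the azimine, three nitrogen atoms form a chain with N5 in the middle. N7 carries a formal negative charge and N5 a formal positive charge; N5 is joined to N7 by a single bond and to N2 by a double bond. The alkene is propene, whose double bond joins C4 to C9; C4 bears two hydrogens and C9 bears one. Two bonds form, N2-C4 and N7-C9, and each joins an end of the nitrogen chain to one alkene carbon: N2 meets the methylene carbon C4, and N7 meets the methyl-bearing carbon C9. In the same step, N2-N5 drops to a single bond and C4-C9 drops to a single bond. New in the product is an uncharged ring of five atoms, three nitrogens and two carbons, in which C9 is a stereocentre as drawn.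

The two barriers told here count from the separated molecules; in this class two molecules meet at the saddle point; all at B3LYP-D3(BJ)/def2-SVP, geometries and harmonic frequencies too, as ideal gases at 298.15 K and 1 atm each. A free energy of activation holds more than the electronic barrier: the changes in zero-point energy and thermal enthalpy, and the entropy change times minus the temperature. This step has an electronic barrier of 4.0 kcal/mol; in free energy it stands at 18.8 kcal/mol: a correction of +14.8 kcal/mol. At the saddle point the two partners travel and tumble as one body; the free motion that is lost shows in the entropy term, +13.9 kcal/mol by itself. The class is counted over 198 steps: their median correction is +15.4 kcal/mol, and four in five of them fall between +14.1 kcal/mol and +16.4 kcal/mol; the step told here lies inside that range. The rule to carry over: electronic barrier plus 15.4 kcal/mol gives the barrier in free energy, within 1.3 kcal/mol for at least four in five counted steps. Checked on this step itself: 19.4 kcal/mol from the rule, 18.8 kcal/mol from the calculation, a distance of 0.6 kcal/mol, inside the margin. On the same geometries the more reliable ωB97M-V/def2-TZVP gives this step an electronic barrier of 11.0 kcal/mol.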